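`CC(=O)O/C(C)=[C:3]1/[CH2:7][C:5](=O)[O:1]1`

C7-C5 and O1-C3 are the bonds at issue in `CC(=O)O/C(C)=[C:3]1/[CH2:7][C:5](=O)[O:1]1>>CC(=O)OC(C)=[C:3]=[CH2:7].O=[C:5]=[O:1]`. The step drawn here, read from left to right, is a loss of carbon dioxide from a 4-alkylidene beta-lactone to an allene. The reactant, `CC(=O)O/C(C)=[C:3]1/[CH2:7][C:5](=O)[O:1]1`, is a four-membered lactone. Its ring runs from the ring oxygen O1 through the carbonyl carbon C5 and the methylene carbon C7 to the alkene carbon C3, which is bonded back to O1. C5 also carries the carbonyl oxygen outside the ring. Outside the ring, C3 is double-bonded to a carbon that bears a methyl group and an acetoxy group, attached through its single-bonded oxygen. C7 carries two hydrogens. On the way to the product side, C7-C5 breaks and O1-C3 is lost. C7-C3 rises to a double bond, and C5-O1 rises to a double bond. No bond joins two atoms that were unbonded in the reactant. One product is `[CH2:7]=[C:3]=C(C)OC(C)=O`, in which C3 is the central carbon of a chain of three carbons joined by two double bonds, with C7 as the methylene end. The other product is `O=[C:5]=[O:1]`, in which C5 holds O1 and the carbonyl oxygen, each by a double bond. Both levels are run on one set of geometries, from B3LYP-D3(BJ)/def2-SVP; reaction energies are differences between the separate, relaxed molecules of the two sides; electronic energies in the gas phase are used throughout. This step's reaction energy is 0.5 kcal/mol at M06-2X/def2-TZVP and 2.0 kcal/mol at ωB97M-V/def2-TZVP: the reaction energy shifts by +1.5 kcal/mol. Within the class, over 60 counted steps, the shift has a median of +1.5 kcal/mol, eight of ten from +1.3 kcal/mol to +2.1 kcal/mol; among those counted, this step lies inside that span. For a further step of this class, add 1.5 kcal/mol to its reaction energy at M06-2X/def2-TZVP to estimate the one at ωB97M-V/def2-TZVP, allowing 0.6 kcal/mol (how far that span reaches from its median); the margin tells how well the one level can stand in for the other in this class, not how accurate either is. On this step 0.5 kcal/mol plus 1.5 kcal/mol gives 2.0 kcal/mol, which is the value computed at ωB97M-V/def2-TZVP to the tenth.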